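`N#Cc1ccc([C@@H:5]2[CH:2]=[CH:1][CH2:3]2)cc1`

What happens to the ring-opening barrier of a cyclobutene when the group on C5 is a 4-cyanophenyl ring in place of a benzyl group?

Let us begin with the drawings and take it slowly. The 4-cyanophenyl member is `N#Cc1ccc([C@@H:5]2[CH:2]=[CH:1][CH2:3]2)cc1` and the benzyl member is `[CH:1]1=[CH:2][C@H:5](Cc2ccccc2)[CH2:3]1`. Each has a four-membered ring with a double bond between C1 and C2, and its two saturated ring carbons are C3 and C5. The group that varies sits on C5, an atom that loses a bond in this step. In the 4-cyanophenyl member the ring is attached directly to C5. In the benzyl member a methylene stands between C5 and the phenyl ring.

Now read the change across the reaction arrow. C5-C3 breaks, C5-C2 rises to a double bond, C1-C3 rises to a double bond, and C2-C1 drops to a single bond. The 4-cyanophenyl member opens to the diene `C=C/C=C/c1ccc(C#N)cc1`, and the benzyl member opens to the diene `C=C/C=C/Cc1ccccc1`.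

From the structures alone, one would expect an aryl ring on C5 to conjugate with the orbital developing at the transition state. The forecaster reasoned that the group would gain nothing from conjugation in the reactant. It expected the para cyano group to add to that benefit. The forecaster argued that the methylene of the benzyl group would insulate the phenyl ring from C5. That group should then behave as a simple alkyl substituent. The forecaster expected the 4-cyanophenyl member to have the lower barrier, and it expected a gap of the size usual for an aryl group against an alkyl group on a reacting carbon.

For the energies that come next, the level is ωB97M-V/def2-TZVP//B3LYP-D3(BJ)/def2-SVP in the gas phase and the energies are given in electronic energy, unless something else is named; a barrier is counted from the reactant at its lowest located minimum. On the ordering of the two members, the blind forecast that the 4-cyanophenyl member would have the lower barrier holds: the barrier in electronic energy above the reactant at its lowest located minimum at ωB97M-V/def2-TZVP//B3LYP-D3(BJ)/def2-SVP in the gas phase for the benzyl member, 35.7 kcal/mol, is higher than that for the 4-cyanophenyl member, 31.8 kcal/mol. The blind forecast of 4.0 kcal/mol for the gap by which the 4-cyanophenyl member would lie below the other, both barriers taken in electronic energy above the reactant at its lowest located minimum at ωB97M-V/def2-TZVP//B3LYP-D3(BJ)/def2-SVP in the gas phase, came out 0.1 kcal/mol too large, which counts as a hit. Going from the benzyl group to the 4-cyanophenyl group on C5, the barrier in electronic energy above the reactant at its lowest located minimum at ωB97M-V/def2-TZVP//B3LYP-D3(BJ)/def2-SVP in the gas phase of the 4-cyanophenyl member lies 3.9 kcal/mol below that of the benzyl member.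

Next, look inside each transition state. The bond orders are of Wiberg's kind, in the IAO basis and the charges are IAO charges, at B3LYP-D3(BJ)/def2-SVP. The transition state is central in both members. The bond to ask about now is C5-C3, the one that breaks at the carbon carrying the group. The two members are about the same in the share of its change in bond order that C5-C3 has made and the charge on C3, all at the transition state.

The atom that carries the group is C5 itself, and its charge is the next thing to compare. The charge on C5 at the transition state of the benzyl member, -0.09 e, is more positive than that at the transition state of the 4-cyanophenyl member, -0.12 e.

The step ends at the open dienes, and in the calculation the reaction energy in electronic energy between the separate, relaxed molecules of the two sides at ωB97M-V/def2-TZVP//B3LYP-D3(BJ)/def2-SVP in the gas phase for the benzyl member, -9.8 kcal/mol, is higher than that for the 4-cyanophenyl member, -11.4 kcal/mol.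

One last look goes to the barriers from the method that produced the geometries: the barrier in electronic energy above the reactant at its lowest located minimum at B3LYP-D3(BJ)/def2-SVP in the gas phase for the benzyl member, 33.4 kcal/mol, is higher than that for the 4-cyanophenyl member, 27.6 kcal/mol.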